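What barrier does the step `CC[C:4]([CH+]/[CH:9]=[CH:3]/CC)=[CH2:8]>>CC[C+:4]1C=[CH:9][C@H:3](CC)[CH2:8]1` have in two kinds of calculation on one set of geometries, and what is to be allowed for on a next step of its class?

The step drawn here, read from left to right, is a 4 pi electrocyclic ring closure of a pentadienyl cation.

One new bond has to be made, C8-C3, and no atom leaves the molecule. C8-C4 drops to a single bond, and C9-C3 drops to a single bond.

The reactant is an open-chain cation of nine carbons. Its backbone is a row of five carbons: C8, C4, an unlabelled methine carbon, C9 and C3. C8 is a methylene end, doubly bonded to C4. C4 bears an ethyl group and no hydrogen. The unlabelled methine carbon is joined to C4 and to C9 by single bonds as drawn, and it carries the formal positive charge. C9 bears one hydrogen and is doubly bonded to C3. That double bond is drawn trans, with the methine carbon and the ethyl group on opposite sides. C3, the other end of the row, bears one hydrogen and the second ethyl group. The reactant has no heteroatom and no stereocentre as drawn.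

The product `CC[C+:4]1C=[CH:9][C@H:3](CC)[CH2:8]1` is a five-membered carbocycle, closed by the new C8-C3 bond. The formal positive charge now stands on C4, which keeps its ethyl group and is bonded to three carbons. The one double bond of the ring joins C9 to the former methine carbon. C3 is now a stereocentre, with the configuration as drawn.

Barriers from the reactant at its lowest located minimum, in electronic energy, in the gas phase, on geometries optimised at B3LYP-D3(BJ)/def2-SVP.

At M06-2X/def2-TZVP this step's barrier is 11.7 kcal/mol, at ωB97M-V/def2-TZVP 10.0 kcal/mol: a move by -1.7 kcal/mol.

Eight of ten of the 188 steps of its class computed alike show a move between -1.7 kcal/mol and -0.8 kcal/mol, with a median of -1.2 kcal/mol: this step lies at the lower edge of that span.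

In eight of ten or more of these steps the class's median, added to the barrier at M06-2X/def2-TZVP, gave the barrier at ωB97M-V/def2-TZVP to within 0.5 kcal/mol: on a next step of the class computed alike allow for that much.

This step's own sum, 10.5 kcal/mol, misses its barrier at ωB97M-V/def2-TZVP by 0.5 kcal/mol: within the allowance; without the median added the miss is 1.7 kcal/mol; this step is one of the 188 steps counted.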